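Bonds to make and break come straight off the drawing: `O=[C:4]=[CH:7]/[CH:1]=[C:3](/c1ccccc1)[CH:2]=[CH2:6]>>O=[C:4]1[CH2:6][CH:2]=[C:3](c2ccccc2)[CH:1]=[CH:7]1`. As drawn, from left to right, this step is a six-electron ring closure of a dienylketene to a cyclohexa-2,4-dienone. One new bond is needed: C4-C6 forms, between the ketene carbon that carries the oxygen and the terminal carbon of the vinyl arm. No pair of atoms bonded on the left comes apart on the right; what is lost is double bonds, and others appear in new places. C4-C7, the ketene's carbon-carbon double bond, drops to a single bond. C2-C6 drops to a single bond. C1-C3 drops to a single bond. C7-C1 rises to a double bond, and C3-C2 rises to a double bond. The left side is an open chain with a ketene at one end and a vinyl group at the other, and the alkene between them has the two arms drawn cis, with the phenyl group trans to the ketene arm. The right side is a six-membered carbocycle, a ketone with two ring double bonds and one ring methylene. C4 bears no hydrogen and becomes the carbonyl carbon of that ring. C6 is a methylene end with two hydrogens, and it becomes the ring methylene. The phenyl group stands on C3, which is neither end of the new bond. Geometries, harmonic frequencies and energies are all computed at B3LYP-D3(BJ)/def2-SVP in the gas phase; both reaction energies are differences between the minima at the two ends of the path, product side less reactant side; throughout this class one molecule becomes another; each species counts as an ideal gas at 1 atm, 298.15 K. In electronic energy the reaction energy is -28.6 kcal/mol, in free energy -25.6 kcal/mol: this step's correction comes to +3.0 kcal/mol. +1.8 kcal/mol is the entropy term by itself: with the count of molecules unchanged, translation carries over and rotation nearly so; zero-point energy and thermal enthalpy make up the other +1.2 kcal/mol of the correction. Class aside, over 550 computed steps in which one molecule becomes another, none larger than 23 non-hydrogen atoms, the median of the corrections is +0.7 kcal/mol and four in five fall between -1.8 kcal/mol and +3.6 kcal/mol; so a step of no known class is estimated by its electronic reaction energy plus 0.7 kcal/mol, with 2.9 kcal/mol as the margin. Within the class, over 67 counted steps, the correction has its median at +2.8 kcal/mol; +2.4 kcal/mol to +3.3 kcal/mol holds four of five; this step lies inside that range. Knowing the class sharpens the estimate: add 2.8 kcal/mol to the electronic reaction energy of a further step to reach the one in free energy, margin 0.5 kcal/mol, that range's farthest reach from its median; both margins are on the correction between the two kinds of energy, neither on the level's own error. This step by the coarser rule: -27.9 kcal/mol, against -25.6 kcal/mol from the calculation, a gap of 2.3 kcal/mol, inside that rule's margin of 2.9 kcal/mol. The class's rule, worked likewise: -28.6 kcal/mol plus 2.8 kcal/mol gives -25.8 kcal/mol, 0.2 kcal/mol from the computed -25.6 kcal/mol, inside the class's margin of 0.5 kcal/mol; of the two the class's rule lands nearer.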